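Problem: for the ring closure `N/[CH:2]=[CH:8]/[C:6](O)=[CH2:7]>>N[CH:2]1[CH2:7][C:6](O)=[CH:8]1`, treated at B3LYP-D3(BJ)/def2-SVP in the gas phase, what is the barrier as electronic energy, counted from the minimum at the reactant end of the path? How long is the forming bond at the transition state?

Solution. The reactant `N/[CH:2]=[CH:8]/[C:6](O)=[CH2:7]` is an open chain of four reacting carbons, running C2, C8, C6, C7, with an amino group on C2 and a hydroxyl group on C6. In the product `N[CH:2]1[CH2:7][C:6](O)=[CH:8]1` the chain ends are joined, so C2-C7 forms and a ring of four atoms closes. In the drawn structures C6-C7 drops to a single bond, C6-C8 rises to a double bond, and C8-C2 drops to a single bond. No bond breaks outright.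

Does all this happen in a single event? At this level, the path runs in one stage. Where on the path does the saddle point lie? The calculation answers that this is a central transition state, and C2-C7 has come 52% of the way from its reactant to its product Wiberg bond order at the transition state. Within the chain it gives C6-C8 with a Wiberg bond order (IAO basis) of 1.54. What does the climb cost, and where does the path end? This level of theory gives a barrier of 35.1 kcal/mol in electronic energy above the minimum at the reactant end of the path and a reaction energy of 15.6 kcal/mol in electronic energy.

To sum up, the barrier is 35.1 kcal/mol in electronic energy, counted from the reactant, at B3LYP-D3(BJ)/def2-SVP in the gas phase. At the saddle point C2-C7 is 2.15 Å.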